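`C[S@@:9]([CH2:3][CH3:2])=[N:7]S(=O)(=O)c1ccc(Br)cc1`

Reading the drawing first: sulfur S9 carries a methyl group, an ethyl group and a doubly bound nitrogen, N7. N7 bears no hydrogen; its other substituent is a para-bromophenylsulfonyl group. In the ethyl group, C3 is the methylene carbon joined to S9, and C2 is the terminal methyl carbon, with H2 as one of its three hydrogens. S9 has three different substituents and is drawn with a defined configuration.

The reaction as drawn: `C[S@@:9]([CH2:3][CH3:2])=[N:7]S(=O)(=O)c1ccc(Br)cc1>>[CH2:2]=[CH2:3].C[S:9][NH:7]S(=O)(=O)c1ccc(Br)cc1`.

As drawn, from left to right, this step is a syn elimination of a sulfilimine over five centres, the nitrogen taking the beta hydrogen, giving an alkene and a sulfenamide.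

One molecule is on the left and two are on the right. The atoms to track are H2, C2, C3, S9 and N7. Two drawn bonds break, H2-C2 and C3-S9, and one forms, H2-N7. The hydrogen passes from the terminal carbon of the ethyl group to the nitrogen on sulfur, and the two-carbon unit comes away from S9. C2-C3 rises to a double bond, which makes that unit ethene, the alkene of the step. The second product is the sulfenamide. What is new in it is the hydrogen on N7, now bonded to both the former H2 and the sulfonyl group, and the sulfur-nitrogen link, drawn double on the left and single on the right. S9 now bears two single bonds, one to the methyl group and one to N7, and it carries no configuration mark.

The two barriers are taken from the reactant at its lowest located minimum; one level serves throughout, B3LYP-D3(BJ)/def2-SVP, for geometries and harmonic frequencies too; free energies are for an ideal gas at 1 atm, 298.15 K; in this class one molecule passes through the saddle point.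

Three terms lead from the electronic barrier to the free energy of activation: zero-point energy, thermal enthalpy, and minus the temperature times the entropy, each as a change.

A correction of -3.5 kcal/mol leads from this step's barrier of 23.1 kcal/mol in electronic energy to 19.6 kcal/mol in free energy.

Four in five of 95 counted steps of the class show a correction from -4.2 kcal/mol to -3.1 kcal/mol, median -3.6 kcal/mol; this step's correction lies inside that range.

Once 3.6 kcal/mol was taken off, the electronic barrier came within the margin, 0.6 kcal/mol, of the barrier in free energy in at least four of five counted steps; estimate a further step likewise.

Here: 19.5 kcal/mol with the median correction, 19.6 kcal/mol by the calculation: 0.1 kcal/mol apart, inside the margin. This step's electronic barrier is better taken from ωB97M-V/def2-TZVP, which on the same geometries gives 35.5 kcal/mol.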